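`CS/[CH:9]=[CH:5]/[CH:3]=[CH2:2].C=CC(=O)[CH:1]=[CH2:4]`

Groups first. A methylthio group sits on C9 of the open-chain diene `CS/[CH:9]=[CH:5]/[CH:3]=[CH2:2]`, whose double bonds are C5-C9 and C2-C3, linked through the single bond C3-C5; its other end, C2, is a methylene end with no substituent. The dienophile is divinyl ketone, `C=CC(=O)[CH:1]=[CH2:4]`. Its reacting double bond is C1-C4: C1 is bonded to the carbonyl carbon, and C4 is a methylene end. The carbonyl carbon carries a second vinyl group, whose atoms have no labels. This is the exo path, and s-cis: the carbonyl oxygen is on the same side of its bond to C1 as the double bond C1-C4. C2-C1 forms and C9-C4 forms in the same step, while C5-C9, C2-C3 and C1-C4 each drop to a single bond and C3-C5 rises to a double bond. No bond breaks outright. What is new in the product `C=CC(=O)[C@@H:1]1[CH2:2][CH:3]=[CH:5][C@@H:9](SC)[CH2:4]1` is a six-membered carbon ring, in which C1 bears the carbonyl group and C9 bears the methylthio group.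

For this reaction's class there is a card (a summary in numbers, counted over reactions of one class), made from 50 reactions that we computed ourselves; as drawn, each is a Diels-Alder reaction; without exception they pair itaconic anhydride or a monosubstituted alkene with a 1-substituted or 2-substituted open-chain diene, or a 1,1-disubstituted alkene with a 2-substituted one; for each the path counted is the one that puts the dienophile's carbonyl group on its double bond exo (away from the diene's inner carbons) and places the carbon that bears it 1,3 to the diene's substituted carbon on the new ring. The level is ωB97M-V/def2-TZVP//B3LYP-D3(BJ)/def2-SVP in the gas phase, the energies are electronic, and a barrier counts from the separated molecules. The card's barriers have a median of 16.7 kcal/mol; eight of ten lie between 15.3 kcal/mol and 22.0 kcal/mol. The card checks itself: one member is left out and estimated by the median of the rest, and so each in turn; the mean miss is 2.0 kcal/mol, and for 72% of the members the estimate comes within two kcal/mol. Estimated from the other members alone, this reaction's barrier is 16.7 kcal/mol. This reaction's own calculation finds a barrier of 15.3 kcal/mol. The range of eight in ten of the card's barriers has this one at its lower edge, within 0.1 kcal/mol of that end. By 1.4 kcal/mol the estimate is too high: a miss smaller than the card's mean error, 2.0 kcal/mol. For the two forming bonds the card keeps two counts: one of the shorter and one of the longer in each reaction; at the saddle point, the shorter forming bond (C9-C4 here) measures 2.05 Å to 2.13 Å in eight of ten of the card's reactions, 2.10 Å by the card's estimate and 2.08 Å in the calculation; the longer forming bond (C2-C1 here) measures 2.39 Å to 2.50 Å in eight of ten of the card's reactions, 2.46 Å by the card's estimate and 2.39 Å in the calculation.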